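On the left of `Br[C:5]([CH:6]=[CH2:1])=[CH2:9].N#Cc1cccc([CH:8]=[O:3])c1>>N#Cc1cccc([C@@H:8]2[CH2:9][C:5](Br)=[CH:6][CH2:1][O:3]2)c1`, a bromine atom sits on C5, which joins the methylene end C9 to C6, and C6 is in turn bonded to the second methylene end, C1. The partner is an aldehyde: C8 is double-bonded to O3, carries one hydrogen and bears a benzene ring with a cyano group meta to it. On the right, C9 is bonded to C8 and C1 to O3. Two bonds form, C9-C8 and C1-O3, and a six-membered ring closes, with the bromine on C5 and the benzene ring on C8. C8-O3, C9-C5 and C6-C1 each drop to a single bond, and C5-C6 rises to a double bond. The step drawn here, read from left to right, is a hetero-Diels-Alder reaction of a diene with a heterodienophile.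

The saddle point and the minima on both sides were optimised at B3LYP-D3(BJ)/def2-SVP, and each of the other levels named here is a single point on those geometries. At the saddle point the reacting atoms form a ring of six atoms, and its shape is endo. How high is the barrier at each level? What does each level give for the reaction energy? And how far does each barrier lie from the one at the level of the optimisation?

What follows is electronic energy at B3LYP-D3(BJ)/def2-SVP in the gas phase, with each barrier counted from the separated molecules, wherever nothing else is named. The optimised structures themselves give a barrier of 16.9 kcal/mol above the separated molecules, in electronic energy at B3LYP-D3(BJ)/def2-SVP in the gas phase. With the dispersion term taken away, the calculation arrives at a barrier of 28.1 kcal/mol above the separated molecules, in electronic energy at B3LYP/def2-SVP//B3LYP-D3(BJ)/def2-SVP in the gas phase. Keeping that term and changing the basis set leads to a barrier of 16.4 kcal/mol above the separated molecules, in electronic energy at B3LYP-D3(BJ)/6-31G(d)//B3LYP-D3(BJ)/def2-SVP in the gas phase. Another functional then brings a barrier of 14.7 kcal/mol above the separated molecules, in electronic energy at PBE0-D3(BJ)/def2-SVP//B3LYP-D3(BJ)/def2-SVP in the gas phase. That same functional on the other basis set stands at a barrier of 17.5 kcal/mol above the separated molecules, in electronic energy at PBE0-D3(BJ)/def2-TZVP//B3LYP-D3(BJ)/def2-SVP in the gas phase. The last of the series is a barrier of 22.4 kcal/mol above the separated molecules, in electronic energy at ωB97M-V/def2-TZVP//B3LYP-D3(BJ)/def2-SVP in the gas phase.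

Now the energy of the whole step, in the same sequence. Between its two sides the calculation has a -25.1 kcal/mol reaction energy between the separate, relaxed molecules of the two sides, in electronic energy at B3LYP-D3(BJ)/def2-SVP in the gas phase. With the dispersion term taken away, the figure is a -18.9 kcal/mol reaction energy between the separate, relaxed molecules of the two sides, in electronic energy at B3LYP/def2-SVP//B3LYP-D3(BJ)/def2-SVP in the gas phase. The change of basis set brings a -25.2 kcal/mol reaction energy between the separate, relaxed molecules of the two sides, in electronic energy at B3LYP-D3(BJ)/6-31G(d)//B3LYP-D3(BJ)/def2-SVP in the gas phase. For the next functional there is a -34.1 kcal/mol reaction energy between the separate, relaxed molecules of the two sides, in electronic energy at PBE0-D3(BJ)/def2-SVP//B3LYP-D3(BJ)/def2-SVP in the gas phase, and on the other basis set a -29.4 kcal/mol reaction energy between the separate, relaxed molecules of the two sides, in electronic energy at PBE0-D3(BJ)/def2-TZVP//B3LYP-D3(BJ)/def2-SVP in the gas phase. The series closes with a -26.6 kcal/mol reaction energy between the separate, relaxed molecules of the two sides, in electronic energy at ωB97M-V/def2-TZVP//B3LYP-D3(BJ)/def2-SVP in the gas phase.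

What remains is the distance of each barrier from the level of the optimisation. For the dispersion term, at B3LYP-D3(BJ)/def2-SVP, in electronic energy, the D3(BJ) dispersion term lowers the barrier, counted from the separated molecules, by 11.2 kcal/mol. For the change of basis set, from B3LYP-D3(BJ)/def2-SVP to B3LYP-D3(BJ)/6-31G(d)//B3LYP-D3(BJ)/def2-SVP the barrier, counted from the separated molecules, moves by 0.5 kcal/mol: the two values count as about the same; both barriers are in electronic energy in the gas phase. Turning to the next functional, from B3LYP-D3(BJ)/def2-SVP to PBE0-D3(BJ)/def2-SVP//B3LYP-D3(BJ)/def2-SVP the barrier, counted from the separated molecules, falls by 2.2 kcal/mol; both barriers are in electronic energy in the gas phase. On its other basis set, from B3LYP-D3(BJ)/def2-SVP to PBE0-D3(BJ)/def2-TZVP//B3LYP-D3(BJ)/def2-SVP the barrier, counted from the separated molecules, moves by 0.6 kcal/mol: the two values count as about the same; both barriers are in electronic energy in the gas phase. For the end of the series, from B3LYP-D3(BJ)/def2-SVP to ωB97M-V/def2-TZVP//B3LYP-D3(BJ)/def2-SVP the barrier, counted from the separated molecules, rises by 5.5 kcal/mol; both barriers are in electronic energy in the gas phase.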